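`[CH:8]#[N+:6][O-:9].COC(=O)[C:7](F)=[CH2:1]`

The ring of atoms in which the bonds change has five members, three from one molecule and two from the other. The three are C8, N6 and O9 of fulminic acid, `[CH:8]#[N+:6][O-:9]`. C8 carries one hydrogen and is tied to N6 by a triple bond; N6 bears a formal plus charge, and O9, bonded to N6, a formal minus charge. The two are C7 and C1, the double-bonded carbons of methyl alpha-fluoroacrylate, `[CH2:1]=[C:7](F)C(=O)OC`. C1 is a methylene end with two hydrogens. C7 carries a fluorine and the methyl ester group, whose carbonyl carbon is bonded directly to C7, so both groups sit on a reacting atom.

The two molecules join at both ends of the three-atom chain. The new bond C8-C7 forms between the hydrogen-bearing carbon of the acid and the substituted carbon of the acrylate, and the new bond O9-C1 forms between the oxygen and the methylene end. In the same step C8-N6 drops to a double bond and C7-C1 drops to a single bond. The formal charges on N6 and O9 are gone in the drawn product.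

That product is `COC(=O)[C@:7]1(F)[CH:8]=[N:6][O:9][CH2:1]1`, an isoxazoline ring that runs C7, C8, N6, O9, C1 and back to C7. The hydrogen stays on C8, now a ring carbon double-bonded to N6. C1 is a ring methylene between O9 and C7. The fluorine and the methyl ester group both stay on C7, the ester outside the ring. With these two groups, C8 and C1 as its four neighbours, C7 is a stereocentre, drawn here as one of two mirror forms.

48 reactions that we have computed ourselves make up a card of this reaction's class: each, as drawn, a 1,3-dipolar cycloaddition of a nitrile oxide to an alkene, each with a path that joins its two ends; all of them are computed here along the path that bonds the substituted carbon of the alkene to the carbon end of the dipole, pair a nitrile oxide with a 1,1-disubstituted alkene, and vary in the group on the nitrile oxide's carbon and in the group on the acrylate carbon that bears the ester. At ωB97M-V/def2-TZVP//B3LYP-D3(BJ)/def2-SVP in the gas phase, all energies are electronic; a barrier counts from the separated molecules. From 9.2 kcal/mol to 14.7 kcal/mol run the middle eight tenths of the card's barriers; the median of all is 11.9 kcal/mol. How far such an estimate carries, the members show: left out in turn and given the median of the others, they are missed by 1.8 kcal/mol on the mean; for 58% of them the estimate lies within two kcal/mol. For this reaction the estimate, the median of the other members, is 11.8 kcal/mol. Its calculated barrier is 16.5 kcal/mol. Among the card's barriers this one lies over the upper end of the span that holds eight of ten. The estimate came out 4.7 kcal/mol too low, a miss larger than the card's mean error of 1.8 kcal/mol. At the saddle point, C8-C7: between 2.20 Å and 2.29 Å in eight of ten of the card's reactions, 2.24 Å by the card's estimate, 2.17 Å in the calculation; O9-C1: between 2.11 Å and 2.25 Å in eight of ten of the card's reactions, 2.20 Å by the card's estimate, 2.23 Å in the calculation. The saddle point is early, judged by how far the bond changes have come.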